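`N#Cc1cccc([C@@H:2]([CH3:9])[O:1][CH:4]=[O:6])c1`

Notes to self, ester elimination. C2 carries three groups that matter: the aryl ring with its cyano group at the meta position, the methyl carbon C9, and the ester oxygen O1. O1 is joined to the formate carbon C4, and C4 carries the carbonyl oxygen O6. H9 is one of the three hydrogens on C9, so the reacting atoms sit on both sides of C2.

The reaction as drawn: `N#Cc1cccc([C@@H:2]([CH3:9])[O:1][CH:4]=[O:6])c1>>N#Cc1cccc([CH:2]=[CH2:9])c1.[O:1]=[CH:4][OH:6]`.

The step drawn here, read from left to right, is an ester pyrolysis (syn elimination of an acid from a carboxylic or carbonic ester).

Reading across the arrow, H9-O6 forms, while H9-C9 and C2-O1 break. C9-C2 rises to a double bond, which gives the vinyl group on the ring. O1-C4 rises to a double bond and C4-O6 drops to a single bond. The formate part leaves as formic acid, with the former H9 on O6. At the transition state the reacting atoms form a ring of six atoms.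

From the structures one would expect the aryl ring on C2 to stabilize a developing positive charge at that carbon. The forecaster reasoned that C2-O1 would therefore break ahead of the transfer of H9 to O6. The forecaster concluded that the transition state would be central, with the C2-O1 cleavage past its midpoint and the transfer of H9 still unfinished. The path should run in one stage, with one transition state and no intermediate. The forecaster argued that the benzylic position would ease the cleavage and would bring the barrier a little under that of a simple alkyl formate.

Now along the path. What follows is electronic energy at B3LYP-D3(BJ)/def2-SVP in the gas phase wherever nothing else is named, with each barrier counted from the minimum at the reactant end of the path. The bond orders are of Wiberg's kind, in the IAO basis and the charges are IAO charges.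

The atoms to watch are H9, C2 and O1: at 49% of the stretch of the path in which the bonds change the electronic energy at B3LYP-D3(BJ)/def2-SVP in the gas phase is 37.8 kcal/mol above the minimum at the reactant end of the path, with H9-O6 at 1.61 Å (bond order 0.12), H9-C9 at 1.12 Å (0.76), C2-O1 at 2.05 Å (0.49).

Where does the transition state lie? The transition state lies at 64% of the stretch of the path in which the bonds change. The blind forecast that the transition state would be central holds: judged by how far the bond changes have come at the transition state, 51% on average (under 40% early, over 60% late), the transition state is central; the per cent of the stretch says where it lies on the way, which is another measure.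

Do the bonds change together or one after the other? C2-O1 is half changed at 53% of the stretch of the path in which the bonds change; H9-O6 is half changed at 67% of that stretch. At the transition state, C2-O1 is further along than H9-O6, and C2-O1 is further along than H9-C9 at the transition state. The blind forecast that C2-O1 would change before H9-O6 along the path has the numbers leaning for it: they put C2-O1 ahead, though not by enough on every measure for a firm call.

How many stages does the path have? The forecast that the path would run in one stage holds: the path has a single stage.

In the calculation the climb to the saddle point has a barrier in electronic energy above the minimum at the reactant end of the path at ωB97M-V/def2-TZVP//B3LYP-D3(BJ)/def2-SVP in the gas phase that comes to 47.7 kcal/mol. Beside it stands a barrier in electronic energy above the minimum at the reactant end of the path at B3LYP-D3(BJ)/def2-SVP in the gas phase that comes to 42.1 kcal/mol. The blind forecast of 40.0 kcal/mol for the barrier in electronic energy above the minimum at the reactant end of the path at B3LYP-D3(BJ)/def2-SVP in the gas phase came out 2.1 kcal/mol too low.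

Back to H9 and C2-O1 on the descent: at 75% of the stretch of the path in which the bonds change the electronic energy at B3LYP-D3(BJ)/def2-SVP in the gas phase is 34.5 kcal/mol above the minimum at the reactant end of the path, with H9-O6 at 1.10 Å (bond order 0.61), H9-C9 at 1.54 Å (0.22), C2-O1 at 2.18 Å (0.12).

The point at 75% of that stretch is not the path's end: its energy stands 25.4 kcal/mol above the minimum at the product end of the path. The calculation gives a reaction energy of 9.1 kcal/mol in electronic energy between the minima at the two ends of the path at B3LYP-D3(BJ)/def2-SVP in the gas phase.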